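How high is the barrier in this step? Before I can answer, I turn to the drawing. `O=c1c([CH:6]=[O:5])cc2ccccc2n1Cc1ccccc1.[MnH:3]<-1<-2(<-[C-]#[O+])(<-[C-]#[O+])<-[P:8](CC[NH:1]1CC[P:2]2(C)C)(C)C>>[Mn+:3]<-1<-2(<-[C-]#[O+])(<-[NH:1](CC[P:2]1(C)C)CC[P:8]2(C)C)<-[C-]#[O+].O=c1c([CH2:6][O-:5])cc2ccccc2n1Cc1ccccc1`. Behind both energies and geometries stands OrbMol v2, a neural network potential. I start with the metal, the manganese atom Mn3. The ligands of Mn3 at the start include two carbon monoxide ligands and an amine pincer with two dimethylphosphino arms. Besides those, Mn3 carries the hydrogen H3, and the amine nitrogen N1 of the pincer carries the hydrogen H1. Then I look at the partner. It is a quinolinone: a pyridone ring fused to a benzene ring, with a benzyl group on the ring nitrogen. The ring carbon beside the lactam carbonyl bears an aldehyde, and that aldehyde is C6-O5. Now I ask which atoms move. As drawn, C6-H3 forms while Mn3-H3 breaks. The drawing shows a hydride transfer from manganese to a carbonyl carbon, which gives an ion pair. The drawing keeps some matters open, and I write them down as questions. How do the partners sit in the starting form? Does H1 reach toward O5 at the top of the barrier? What holds O5 in the final form? Does H3 leave the metal entirely? I take them in order. At the start the two molecules make up a single complex. No bond lengths are given for the start and the end, as too few were checked. Next comes the top of the barrier, and I watch H3 first. At the top of the barrier Mn3-H3 measures 1.67 Å, and at the top of the barrier C6-H3 measures 1.67 Å. At the top of the barrier the angle Mn3-H3-C6 comes to 150°. Now I watch the aldehyde oxygen and the amine hydrogen. At the top of the barrier O5···H1 stands at 1.87 Å, and at the top of the barrier N1-H1 is 1.03 Å. At the top of the barrier O5-C6 measures 1.24 Å. For the pincer I note its contacts with the metal. At the top of the barrier Mn3-N1 reads 2.14 Å. Mn3-P8 is 2.23 Å at the top of the barrier, and Mn3-P2 is 2.24 Å at the top of the barrier. Last comes the final form. The step ends at an ion pair, in which O5 is held by H1 on N1. The drawing leaves it out, but at the end H3 is still held by Mn3 as well. The energies remain. OrbMol v2 was fitted to ωB97M-V/def2-TZVPD; a small network trained at this level on like steps corrected its electronic energies. All three points were treated with paired spins, as a singlet. Numbers mean gas-phase electronic energy, counted from the starting form. Now my first question has its answer: this step has a 2.4 kcal/mol barrier. One conformer and arrangement of the partners was followed, and a lower one may exist. The step ends 3.4 kcal/mol below its start, and the same profile gives an activation barrier of 5.8 kcal/mol for the way back. In one direction, forward or back, the barrier lies near the method's error. Zero-point energy is missing from the electronic energies, while a hydrogen moves in this step. Just this one step of the cycle was calculated.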